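`C=C/[CH:3]=[N+:4](/C)[CH2-:2].COCC[C:6]#[CH:1]`

One position varies in this series: the methylene carbon attached to C6 of a terminal alkyne bears a methoxymethyl, a 3-furyl, an ethoxy or an oxazol-2-yl group. The alkyne partners are `C#CCCOC` for the methoxymethyl member, `C#CCc1ccoc1` for the 3-furyl member, `C#CCOCC` for the ethoxy member and `C#CCc1ncco1` for the oxazol-2-yl member. Each of them meets the same partner, `C=C/[CH:3]=[N+:4](/C)[CH2-:2]`, whose chain of C3, N4 and C2 has a double bond C3-N4, a formal positive charge on N4 and a formal negative charge on C2. The methoxymethyl member is drawn as `C=C/[CH:3]=[N+:4](/C)[CH2-:2].COCC[C:6]#[CH:1]>>C=C[C@H:3]1[N:4](C)[CH2:2][CH:1]=[C:6]1CCOC`, and the other members differ from it in the group on that methylene carbon.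

In every member two bonds form, C3-C6 and C2-C1, and the reacting atoms form a ring of five atoms at the transition state. As drawn, C3-N4 drops to a single bond, and C6-C1, a triple bond in the alkyne, ends as the double bond of the new ring. The varied group stands outside this ring: C6 carries the methylene carbon, and the group hangs on that carbon.

The groups fall into two kinds as drawn. Two are open chains that hold one oxygen: in the ethoxy member one carbon separates C6 from the oxygen, and in the methoxymethyl member two carbons do. Two are rings of five atoms attached through a ring carbon. The 3-furyl ring holds one oxygen, one carbon away from the point of attachment, and the oxazol-2-yl ring holds an oxygen and a nitrogen, both bonded to the point of attachment. How high is the barrier for each group, and which other quantity changes with it from member to member?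

Unless the sentence names something else, read every energy as electronic energy at ωB97M-V/def2-TZVP on geometries from B3LYP-D3(BJ)/def2-SVP in the gas phase and every barrier as measured from the separated molecules. Setting a chain beside a ring, the barrier in electronic energy above the separated molecules at ωB97M-V/def2-TZVP//B3LYP-D3(BJ)/def2-SVP in the gas phase for the 3-furyl member, -1.0 kcal/mol, is lower than that for the methoxymethyl member, 3.0 kcal/mol. In the second pair, the barrier in electronic energy above the separated molecules at ωB97M-V/def2-TZVP//B3LYP-D3(BJ)/def2-SVP in the gas phase for the ethoxy member, -0.2 kcal/mol, is higher than that for the oxazol-2-yl member, -1.7 kcal/mol. The four groups cover a range of 4.7 kcal/mol between the lowest and the highest value of the barrier in electronic energy above the separated molecules at ωB97M-V/def2-TZVP//B3LYP-D3(BJ)/def2-SVP in the gas phase in the series.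

Charges are IAO charges and bond orders are Wiberg bond orders in the IAO basis, at B3LYP-D3(BJ)/def2-SVP. How far have the new bonds come at the saddle point? The transition state is early in all four members. In figures, the two forming bonds have made 20% of their change in bond order on average at the transition state of the methoxymethyl member, and the two forming bonds have made 21% of their change in bond order on average at the transition state of the 3-furyl member. For the other pair, the two forming bonds have made 19% of their change in bond order on average at the transition state of the ethoxy member, and the two forming bonds have made 21% of their change in bond order on average at the transition state of the oxazol-2-yl member.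

How evenly do the two bonds change? The calculation assigns a synchronicity of 0.75 at the transition state of the methoxymethyl member, a synchronicity of 0.75 at the transition state of the 3-furyl member and a synchronicity of 0.75 at the transition state of the ethoxy member. The fourth entry is a synchronicity of 0.74 at the transition state of the oxazol-2-yl member.

Charge is the next quantity to read. C1 is the terminal alkyne carbon, the one that bears hydrogen, and the new bond C2-C1 closes on it. The optimised structures carry -0.27 e on C1 at the transition state of the methoxymethyl member and -0.26 e on C1 at the transition state of the 3-furyl member. The remaining pair has -0.25 e on C1 at the transition state of the ethoxy member and -0.24 e on C1 at the transition state of the oxazol-2-yl member.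

Now the whole conversion into the ring product. For the first group the calculation gives a reaction energy for the methoxymethyl member of -81.1 kcal/mol in electronic energy between the separate, relaxed molecules of the two sides at ωB97M-V/def2-TZVP//B3LYP-D3(BJ)/def2-SVP in the gas phase. Beside it stands a reaction energy for the 3-furyl member of -84.3 kcal/mol in electronic energy between the separate, relaxed molecules of the two sides at ωB97M-V/def2-TZVP//B3LYP-D3(BJ)/def2-SVP in the gas phase. Third comes a reaction energy for the ethoxy member of -83.4 kcal/mol in electronic energy between the separate, relaxed molecules of the two sides at ωB97M-V/def2-TZVP//B3LYP-D3(BJ)/def2-SVP in the gas phase. Fourth comes a reaction energy for the oxazol-2-yl member of -85.0 kcal/mol in electronic energy between the separate, relaxed molecules of the two sides at ωB97M-V/def2-TZVP//B3LYP-D3(BJ)/def2-SVP in the gas phase.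

Does the reaction energy go along with the barrier here?

Among the four members, in every pair that differs in both, the lower barrier in electronic energy above the separated molecules at ωB97M-V/def2-TZVP//B3LYP-D3(BJ)/def2-SVP in the gas phase goes with the lower reaction energy between the separate, relaxed molecules of the two sides.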